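As drawn, `c1ccc([N+:3](=[CH2:1])[O-:8])cc1.CO[C:2]#[C:7]C>>CO[C:2]1=[C:7](C)[O:8][N:3](c2ccccc2)[CH2:1]1` carries a phenyl group on N3, hydrogens alone on C1, and a formally negative oxygen, O8, on N3. In the other molecule a methoxy group sits on C2 and a methyl group on C7, at the two ends of the triple bond. The C1-C2 and O8-C7 bonds form, C1-N3 drops to a single bond, and C2-C7 is drawn as a double bond in the product. That product is a five-membered ring of C1, N3, O8, C7 and C2. As drawn, from left to right, this step is a 1,3-dipolar cycloaddition of a nitrone to an alkyne.

The forecaster reasoned that the methoxy group on C2 would raise the electron density at C7 and leave C2 as the electrophilic terminus. It reasoned that the nitrone's oxygen was its nucleophilic end and its carbon the electrophilic end, so it judged that the matched pairing would join O8 to C2 and C1 to C7. The drawn step joins C1 to C2 and O8 to C7. The forecaster expected a worse orbital match for this orientation, and it expected a barrier above that of the matched one. The forecaster reasoned that turning a triple bond into a double bond and two new single bonds should release energy, and it judged that the lost conjugation of the nitrone with phenyl would offset this only in part.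

For all that comes next, unless the sentence names something else, read every energy as electronic energy at ωB97M-V/def2-TZVP on geometries from B3LYP-D3(BJ)/def2-SVP in the gas phase and every barrier as measured from the separated molecules. The climb to the saddle point comes out as a 10.4 kcal/mol barrier at ωB97M-V/def2-TZVP//B3LYP-D3(BJ)/def2-SVP in the gas phase, in electronic energy, above the separated molecules. The blind forecast of 16.5 kcal/mol for the barrier in electronic energy above the separated molecules at ωB97M-V/def2-TZVP//B3LYP-D3(BJ)/def2-SVP in the gas phase was 6.1 kcal/mol too high.

The same saddle point carries other numbers, depending on the kind of energy quoted. Zero-point energy comes in next, with an 11.4 kcal/mol barrier at ωB97M-V/def2-TZVP//B3LYP-D3(BJ)/def2-SVP in the gas phase, in electronic energy with zero-point energy, above the separated molecules. The enthalpy of activation is the heat content of the saddle point minus that of the separated molecules, with zero-point and thermal energy included. The calculation has a 10.9 kcal/mol barrier at ωB97M-V/def2-TZVP//B3LYP-D3(BJ)/def2-SVP in the gas phase, in enthalpy, above the separated molecules. The barrier, counted from the separated molecules, moves by 0.5 kcal/mol when enthalpy takes the place of electronic energy at B3LYP-D3(BJ)/def2-SVP in the gas phase: the two values count as about the same. Free energy opens a new account, with a 24.7 kcal/mol barrier at ωB97M-V/def2-TZVP//B3LYP-D3(BJ)/def2-SVP in the gas phase, in free energy (harmonic, 1 atm), above the separated molecules. The barrier, counted from the separated molecules, rises by 14.3 kcal/mol when free energy (harmonic, 1 atm) takes the place of electronic energy at B3LYP-D3(BJ)/def2-SVP in the gas phase. Treating the low modes after Grimme brings a 25.2 kcal/mol barrier at ωB97M-V/def2-TZVP//B3LYP-D3(BJ)/def2-SVP in the gas phase, in free energy (low modes after Grimme, 1 atm), above the separated molecules. The standard state is the remaining choice: the harmonic treatment then yields a 22.8 kcal/mol barrier at ωB97M-V/def2-TZVP//B3LYP-D3(BJ)/def2-SVP in the gas phase, in free energy (harmonic, 1 M), above the separated molecules, and the Grimme treatment yields a 23.3 kcal/mol barrier at ωB97M-V/def2-TZVP//B3LYP-D3(BJ)/def2-SVP in the gas phase, in free energy (low modes after Grimme, 1 M), above the separated molecules.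

The level of theory is a separate matter. Keeping the structures of the saddle point and of the minima on both sides as B3LYP-D3(BJ)/def2-SVP gave them, the barrier in electronic energy above the separated molecules in the gas phase is 5.3 kcal/mol at B3LYP-D3(BJ)/def2-SVP, 4.7 kcal/mol at B3LYP-D3(BJ)/6-31G(d), 7.8 kcal/mol at M06-2X/6-31G(d), 11.2 kcal/mol at ωB97X-D/6-311+G(d,p) and 10.4 kcal/mol at ωB97M-V/def2-TZVP. Each of these can be set against the level that supplied the geometries. Within one functional, with B3LYP-D3(BJ)/def2-SVP as the reference, B3LYP-D3(BJ)/6-31G(d)//B3LYP-D3(BJ)/def2-SVP moves the barrier, counted from the separated molecules, by no more than 0.6 kcal/mol, in electronic energy in the gas phase: the two values count as about the same. Another functional appears in the next comparison, where with B3LYP-D3(BJ)/def2-SVP as the reference, M06-2X/6-31G(d)//B3LYP-D3(BJ)/def2-SVP gives a barrier, counted from the separated molecules, that is 2.5 kcal/mol higher, in electronic energy in the gas phase. The last comparison reads alike in form: with B3LYP-D3(BJ)/def2-SVP as the reference, ωB97X-D/6-311+G(d,p)//B3LYP-D3(BJ)/def2-SVP gives a barrier, counted from the separated molecules, that is 5.9 kcal/mol higher, in electronic energy in the gas phase.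

The step ends in the five-membered ring. The path spans a -50.4 kcal/mol reaction energy at ωB97M-V/def2-TZVP//B3LYP-D3(BJ)/def2-SVP in the gas phase, in electronic energy, between the minima at the two ends of the path. The geometry's own level has a -48.4 kcal/mol reaction energy at B3LYP-D3(BJ)/def2-SVP in the gas phase, in electronic energy, between the minima at the two ends of the path. The free molecules give a -58.0 kcal/mol reaction energy at ωB97M-V/def2-TZVP//B3LYP-D3(BJ)/def2-SVP in the gas phase, in electronic energy, between the separate, relaxed molecules of the two sides. The blind forecast of -37.0 kcal/mol for the reaction energy in electronic energy between the separate, relaxed molecules of the two sides at ωB97M-V/def2-TZVP//B3LYP-D3(BJ)/def2-SVP in the gas phase was 21.0 kcal/mol too high.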